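`O=[C:5]([CH:8]=[N+:4]=[N-:7])[CH2:9]COc1ccccc1`

This diazo ketone has its reacting atoms in one short stretch of chain: the carbonyl carbon C5 carries its oxygen, the diazo carbon C8 and the methylene carbon C9, and C9 is joined through a second methylene group to the oxygen of a phenyl ether. The reaction as drawn is `O=[C:5]([CH:8]=[N+:4]=[N-:7])[CH2:9]COc1ccccc1>>[N:7]#[N:4].O=[C:5]=[CH:8][CH2:9]COc1ccccc1`. The step drawn here, read from left to right, is a Wolff rearrangement. On the left stands one molecule. Its C8 carries one hydrogen and is bonded to N4, which bears the formal positive charge, while N7, at the end of the diazo group, bears the formal negative charge. On the right stand two molecules, both drawn with no formal charges. One is dinitrogen, made up of N4 and N7, with a triple bond between them where the left side draws a double bond. The other is a ketene, in which C5 has two double bonds, one to its oxygen and one to C8. The new bond is C9-C8: C9, with its two hydrogens and the chain, passes from C5 to C8. C9-C5 breaks. C8-N4 breaks as well. C5-C8, drawn single on the left, rises to a double bond.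

A reaction energy is the difference between the separate, relaxed molecules of the two sides; one set of geometries, optimised at B3LYP-D3(BJ)/def2-SVP, serves both levels; electronic energies in the gas phase are used throughout. This step's reaction energy reads -21.6 kcal/mol at B3LYP-D3(BJ)/def2-SVP and -27.8 kcal/mol at B3LYP-D3(BJ)/def2-TZVP: a shift of -6.2 kcal/mol. In this class, with 110 steps counted, the shift has a median of -5.9 kcal/mol, eight of ten from -6.4 kcal/mol to -5.3 kcal/mol; among those counted, this step lies inside that span. For a further step of this class, the estimate of the reaction energy at B3LYP-D3(BJ)/def2-TZVP is the value at B3LYP-D3(BJ)/def2-SVP less 5.9 kcal/mol; the margin is 0.6 kcal/mol, as far as that span reaches from the median; such a margin covers the move from one level to the other and says nothing of the error left at the second. Applied to this step, the rule turns -21.6 kcal/mol into -27.5 kcal/mol (less 5.9 kcal/mol), where B3LYP-D3(BJ)/def2-TZVP gives -27.8 kcal/mol, a gap of 0.3 kcal/mol, inside the margin.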